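Question: how high is the barrier for closing `[CH2:8]=[C:2](C)/[CH:6]=[CH:1]/N` to `CC1=C[C@H](N)C1`, and what does the transition state look like?

The forecaster could see the two drawn structures, the list of bonds that change, and the method and medium to be used. It could see no energy, no length and no bond order. The structures themselves say this much. The reactant is an open chain in which C8, C2, C6 and C1 stand in a row, with double bonds drawn at C2-C8 and at C6-C1. C2 carries a methyl group and C1 carries the amino group. In the product the two chain ends are joined, so a ring of four carbon atoms is drawn. C1-C8 forms. C2-C8 drops to a single bond, C2-C6 rises to a double bond, and C6-C1 drops to a single bond. With labels the step is `C[C:2](=[CH2:8])/[CH:6]=[CH:1]/N>>C[C:2]1=[CH:6][C@H:1](N)[CH2:8]1`.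

The forecaster reasoned that the amino group would stabilise the open chain through conjugation and that this help would be gone once C1 is saturated. It concluded that the ring should therefore lie well above the chain in energy. The forecaster inferred that the transition state should then come late and look like the ring. For the barrier it expected a value above that of an unsubstituted chain, since the stabilisation of the open form would have to be paid for. The forecaster thought that the amino group might give some of this back by stabilising the transition state itself. For the new bond it expected a distance still clearly beyond that of a finished bond.

Now the calculation. In the transition state the reacting atoms form a ring of four atoms, and the path has a single stage. The optimised saddle point has C1-C8 at 2.14 Å at the transition state, against C1-C8 at 1.59 Å at the product end of the path. On this distance, the blind forecast of 2.18 Å for C1-C8 at the transition state is 0.04 Å longer than the calculated value and counts as a hit.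

For the energies a convention is needed: energies are given in electronic energy at ωB97M-V/def2-TZVP//B3LYP-D3(BJ)/def2-SVP in the gas phase, unless something else is named, and a barrier is counted from the minimum at the reactant end of the path. The climb from the open chain comes out as a barrier of 36.1 kcal/mol in electronic energy above the minimum at the reactant end of the path at ωB97M-V/def2-TZVP//B3LYP-D3(BJ)/def2-SVP in the gas phase. The blind forecast of 42.0 kcal/mol for the barrier in electronic energy above the minimum at the reactant end of the path at ωB97M-V/def2-TZVP//B3LYP-D3(BJ)/def2-SVP in the gas phase lies 5.9 kcal/mol over the calculated value. The closure as a whole has a reaction energy in electronic energy between the minima at the two ends of the path at ωB97M-V/def2-TZVP//B3LYP-D3(BJ)/def2-SVP in the gas phase that comes to 9.9 kcal/mol.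

What remains is how far the bonds have come at the saddle point. For this, bond orders are Wiberg bond orders in the IAO basis and charges are IAO charges, at B3LYP-D3(BJ)/def2-SVP. The new bond appears as C1-C8 with a bond order of 0.53 at the transition state, and C1-C8 has covered 52% of the way to its product bond order. Along the former chain the calculation finds C2-C8 with a bond order of 1.29, C2-C6 with a bond order of 1.59 and C6-C1 with a bond order of 1.23. As to the place of the saddle point on the path, the blind forecast that the transition state would be late does not hold: the saddle point is central.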